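`COc1cccc([C:5](=[CH2:1])[N-:7][N+:4]#[C:6]C)c1`

Which bonds among C1, N4, C5, C6 and N7 have to be made and broken in `COc1cccc([C:5](=[CH2:1])[N-:7][N+:4]#[C:6]C)c1>>COc1cccc([C:5]2=[N:7][N:4]=[C:6](C)[CH2:1]2)c1`?

As drawn, from left to right, this step is a 1,5-electrocyclisation of an N-vinyl nitrile imine.

One bond has to be made: C6-C1, the new link between the methylene end of the reactant and the carbon that carries the methyl group. Every other link among these five atoms stays a link, and what differs is its order, so let us take them one at a time along the chain. Start at C1. In the reactant, C1 is a terminal carbon with two hydrogens, doubly bonded to C5. C5-C1 drops to a single bond. C5 carries the aryl group, a phenyl ring with a methoxy group meta to the point of attachment, and that ring and its methoxy group stand unchanged on both sides of the arrow. C5 also holds N7, which is drawn with a negative formal charge and joined to C5 by a single bond. N7-C5 rises to a double bond. N7 is joined to N4, and that link is drawn single on both sides of the arrow. N4 bears the positive formal charge and a triple bond to C6. C6-N4 drops from a triple to a double bond. C6 bears the methyl group, and that group stays there.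

What is new in the product is a five-membered ring closed by C6-C1, with both formal charges gone: C1 is now a ring methylene between C5 and C6, and C5 and C6 each carry a double bond to nitrogen, C5 to N7 and C6 to N4.

In this class one molecule passes through the saddle point; level, geometries and harmonic frequencies: B3LYP-D3(BJ)/def2-SVP, gas phase; both barriers count from the reactant at its lowest located minimum. Zero-point energy is what a molecule's vibrations keep at absolute zero; a barrier takes in its change from starting point to saddle point. A correction of -0.8 kcal/mol leads from 16.6 kcal/mol in electronic energy to 15.8 kcal/mol with zero-point energy. Over 99 counted reactions of the class: a median of -0.7 kcal/mol, -0.8 kcal/mol to -0.5 kcal/mol for four in five. Among these reactions a correction of -0.7 kcal/mol brought the electronic barrier to the one with zero-point energy, within a margin of 0.2 kcal/mol, in at least four cases in five. 16.6 kcal/mol less 0.7 kcal/mol leaves 15.9 kcal/mol; computed: 15.8 kcal/mol; the gap, 0.1 kcal/mol, lies inside the margin.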